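Let us begin with what we can draw on the board. Here is our diazo ketone, `CC(=O)[CH:9]=[N+:7]=[N-:5]`: C9 carries an acetyl group and one hydrogen, N7 stands in the middle, and N5 stands bare at the other end. Beside it we write the alkyne, `Clc1ccccc1C[C:3]#[CH:8]`: C3 carries a methylene group joined to a benzene ring with a chlorine on the neighbouring ring carbon, and C8 carries one hydrogen. The diazo unit has two ends and the triple bond has two ends. There are two ways to join them, and each way makes two new bonds and closes a ring of five atoms.

Which end meets which carbon? In the path named substituted carbon at nitrogen, C9-C8 forms and N5-C3 forms: `CC(=O)[CH:9]=[N+:7]=[N-:5].Clc1ccccc1C[C:3]#[CH:8]>>CC(=O)[C@H:9]1[N:7]=[N:5][C:3](Cc2ccccc2Cl)=[CH:8]1`. In the path named substituted carbon at carbon, C9-C3 forms and N5-C8 forms: `CC(=O)[CH:9]=[N+:7]=[N-:5].Clc1ccccc1C[C:3]#[CH:8]>>CC(=O)[C@@H:9]1[N:7]=[N:5][CH:8]=[C:3]1Cc1ccccc1Cl`. On both drawings C9-N7 drops to a single bond, and the triple bond between C3 and C8 becomes a double bond. The acetyl group stays on C9 in both rings. The neighbour of C9 is what changes: in one ring that neighbour carries a hydrogen, and in the other it carries the chlorobenzyl group.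

What might one have said from these drawings alone? The forecaster reasoned that C9 would be the nucleophilic end of the diazo unit and N5 the electrophilic end. It reasoned that the alkyl-type substituent on C3 would place the larger orbital lobes on C8. The forecaster argued that the best orbital match would therefore join C9 to C8 and N5 to C3. It argued that pairing C9 with C3 would press the acetyl group against the benzyl group at the transition state, whereas it thought that bare N5 would tolerate the benzyl neighbour. The forecaster expected that the substituted carbon at nitrogen path would have the lower barrier.

For the energies, here the level is ωB97M-V/def2-TZVP//B3LYP-D3(BJ)/def2-SVP in the gas phase, energies are told in electronic energy and a barrier is measured from the separated molecules, save where something else is named. The blind forecast that the substituted carbon at nitrogen path would have the lower barrier does not hold: the barrier in electronic energy above the separated molecules at ωB97M-V/def2-TZVP//B3LYP-D3(BJ)/def2-SVP in the gas phase on the substituted carbon at carbon path, 18.3 kcal/mol, and that on the substituted carbon at nitrogen path, 18.3 kcal/mol, are about the same.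

Let us write the gap itself on the board. The barrier in electronic energy above the separated molecules at ωB97M-V/def2-TZVP//B3LYP-D3(BJ)/def2-SVP in the gas phase of the substituted carbon at nitrogen path and that of the substituted carbon at carbon path lie 0.0 kcal/mol apart, which counts as about the same. The substituted carbon at nitrogen path and the substituted carbon at carbon path lie too close to name a winner.

Now we look at the saddle points themselves. Each has its reacting atoms in a ring of five atoms, and each is s-trans: the oxygen of the carbonyl group on C9 lies on the side of its bond to C9 away from the double bond C9-N7. We need one word on terms here: by bond order is meant the Wiberg bond order in the IAO basis, by charge the IAO charge, at B3LYP-D3(BJ)/def2-SVP. The transition state is early in both paths. The two paths are about the same in the mean share of their change in bond order that the two forming bonds have made, the charge on C9 and the charge on N5, all at the transition state.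

Where, then, do the two saddle points differ? Let us take the balance between the two forming bonds. The synchronicity at the transition state of the substituted carbon at nitrogen path, 0.90, is smaller than that at the transition state of the substituted carbon at carbon path, 0.99. N5-C8 and C9-C3 are about equally far along at the transition state of the substituted carbon at carbon path.

Next we turn to the two alkyne carbons. On one path the calculation has C3 with a charge of -0.04 e at the transition state of the substituted carbon at carbon path and C8 with a charge of -0.23 e. On the other path we find C8 with a charge of -0.23 e at the transition state of the substituted carbon at nitrogen path and C3 with a charge of -0.05 e.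

What of the two rings at the end of each path? They differ in where the chlorobenzyl group stands, on the ring carbon bonded to N5 in one and on the ring carbon bonded to C9 in the other. The reaction energy in electronic energy between the separate, relaxed molecules of the two sides at ωB97M-V/def2-TZVP//B3LYP-D3(BJ)/def2-SVP in the gas phase on the substituted carbon at carbon path, -50.9 kcal/mol, and that on the substituted carbon at nitrogen path, -51.0 kcal/mol, are about the same.

Let us put one further pair of barriers on the board. The barrier in electronic energy above the separated molecules at B3LYP-D3(BJ)/def2-SVP in the gas phase on the substituted carbon at carbon path, 12.9 kcal/mol, is lower than that on the substituted carbon at nitrogen path, 14.0 kcal/mol.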